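In `COc1ccc([N:9]=[N+:3]=[N-:8])cc1` the azide chain runs N9, N3, N8. N9 carries a para-methoxyphenyl ring, and N8 stands at the free end of the chain with no substituent. In `CO[C:4]#[CH:2]` the triple bond joins C4 to C2. C4 carries a methoxy group through its oxygen, and C2 carries a single hydrogen. Each end of the azide chain can meet either end of the triple bond, and the two molecules can join in two ways.

One way is drawn as `COc1ccc([N:9]=[N+:3]=[N-:8])cc1.CO[C:4]#[CH:2]>>COc1ccc(-[n:9]2[n:3][n:8][c:4](OC)[cH:2]2)cc1`. Here N9-C2 forms and N8-C4 forms. In the product C2 stands between N9 and C4 in the ring. This route is called the substituted carbon at terminal nitrogen path. The other way is drawn as `COc1ccc([N:9]=[N+:3]=[N-:8])cc1.CO[C:4]#[CH:2]>>COc1ccc(-[n:9]2[n:3][n:8][cH:2][c:4]2OC)cc1`. Here N9-C4 forms and N8-C2 forms. In this product the aryl group and the methoxy group stand on the neighbouring ring atoms N9 and C4. This route is called the substituted carbon at substituted nitrogen path. Each product holds a five-membered ring of three nitrogens and two carbons.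

The forecaster reasoned that the oxygen lone pair would push electron density onto the remote carbon C2. It reasoned that C2 would then be the nucleophilic end of the triple bond, and it expected C4 to carry a partial positive charge. The forecaster thought that the azide would act as an electrophile at the terminal nitrogen N8. N9 was expected to be comparatively nucleophilic, and the para-methoxyphenyl ring should help by pushing density onto it. The forecaster argued that the filled orbital of the alkyne and the empty orbital of the azide would govern the reaction, and it reasoned that the dominant new bond should join C2 to N8. That pairing would also bring C4 to N9. The other pairing would bring the two nucleophilic ends together and the two electrophilic ends together, and the forecaster reasoned that this mismatch should raise the barrier. The forecaster expected that the substituted carbon at substituted nitrogen path would have the lower barrier, and it guessed a figure for the gap between the two paths.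

Unless the sentence names something else, read every energy as electronic energy at ωB97M-V/def2-TZVP on geometries from B3LYP-D3(BJ)/def2-SVP in the gas phase and every barrier as measured from the separated molecules. As to the two barriers, the blind forecast that the substituted carbon at substituted nitrogen path would have the lower barrier holds: the barrier in electronic energy above the separated molecules at ωB97M-V/def2-TZVP//B3LYP-D3(BJ)/def2-SVP in the gas phase on the substituted carbon at terminal nitrogen path, 21.9 kcal/mol, is higher than that on the substituted carbon at substituted nitrogen path, 18.3 kcal/mol. The blind forecast of 3.0 kcal/mol for the gap by which the substituted carbon at substituted nitrogen path would lie below the other, both barriers taken in electronic energy above the separated molecules at ωB97M-V/def2-TZVP//B3LYP-D3(BJ)/def2-SVP in the gas phase, came out 0.6 kcal/mol too small, which counts as a hit.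

In the calculation, the barrier in electronic energy above the separated molecules at ωB97M-V/def2-TZVP//B3LYP-D3(BJ)/def2-SVP in the gas phase of the substituted carbon at terminal nitrogen path lies 3.6 kcal/mol above that of the substituted carbon at substituted nitrogen path. The substituted carbon at substituted nitrogen path is favoured over the substituted carbon at terminal nitrogen path, of the paths computed. Beside these barriers stands a further pair, and the barrier in electronic energy above the separated molecules at B3LYP-D3(BJ)/def2-SVP in the gas phase on the substituted carbon at terminal nitrogen path, 15.4 kcal/mol, is higher than that on the substituted carbon at substituted nitrogen path, 12.9 kcal/mol. Each path ends at its own product, and the reaction energy in electronic energy between the separate, relaxed molecules of the two sides at ωB97M-V/def2-TZVP//B3LYP-D3(BJ)/def2-SVP in the gas phase on the substituted carbon at terminal nitrogen path, -80.6 kcal/mol, is lower than that on the substituted carbon at substituted nitrogen path, -78.5 kcal/mol.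

The two transition states come next. For that comparison, bond orders are Wiberg bond orders in the IAO basis and charges are IAO charges, at B3LYP-D3(BJ)/def2-SVP. The transition state is early in both paths. The two new bonds can be followed one path at a time. N9-C2 has made 21% of its change in bond order at the transition state of the substituted carbon at terminal nitrogen path, and N8-C4 has made 20% of its change in bond order. At the transition state of the substituted carbon at terminal nitrogen path, N9-C2 and N8-C4 are about equally far along. The other pair of new bonds reads in the same terms. N9-C4 has made 21% of its change in bond order at the transition state of the substituted carbon at substituted nitrogen path, and N8-C2 has made 21% of its change in bond order. N8-C2 and N9-C4 are about equally far along at the transition state of the substituted carbon at substituted nitrogen path.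

The charges on the reacting atoms set the two saddle points side by side. On the alkyne side, the two carbons appear as C2 with a charge of -0.28 e at the transition state of the substituted carbon at terminal nitrogen path and C4 with a charge of 0.12 e. Their counterparts are C2 with a charge of -0.33 e at the transition state of the substituted carbon at substituted nitrogen path and C4 with a charge of 0.17 e. On the azide side, the charge on N9 at the transition state of the substituted carbon at substituted nitrogen path, -0.17 e, and that at the transition state of the substituted carbon at terminal nitrogen path, -0.16 e, are about the same. At the terminal atom of the chain, the charge on N8 at the transition state of the substituted carbon at terminal nitrogen path, -0.18 e, is more negative than that at the transition state of the substituted carbon at substituted nitrogen path, -0.14 e.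

Does the charge on N8 at the transition state go along with the barrier in this pair?

In this pair the lower barrier in electronic energy above the separated molecules at ωB97M-V/def2-TZVP//B3LYP-D3(BJ)/def2-SVP in the gas phase goes with the less negative charge on N8 at the transition state.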